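In `CO[C:3]1=[C:8](C)[C@@H:6]2[C:11](=O)[O:7][C@H:4]1[CH:10]=[CH:9]2>>O=[C:11]=[O:7].CO[c:3]1[cH:4][cH:10][cH:9][cH:6][c:8]1C`, C6-C11 and C4-O7 break, and no bond forms between atoms that were apart. The reactant holds a six-membered carbon ring that runs from C3 through C8, C6, C9 and C10 to C4. Two double bonds are drawn in this ring, one between C3 and C8, the other between C9 and C10. C6 and C4 are its two saturated carbons, and each carries one hydrogen. A second link joins them: C6 bears the carbonyl carbon C11, C4 bears the oxygen O7, and C11 is bonded to O7, which makes a cyclic ester. A methoxy group sits on C3, the neighbour of C4, and a methyl group sits on C8, the neighbour of C6. C9 and C10, the neighbours of C6 and C4 on the other side, each carry one hydrogen. C11, its carbonyl oxygen and O7 leave as carbon dioxide, in which O7-C11 rises to a double bond. The six-membered carbon ring left behind is a new benzene ring, in which C4 and C6 each bear one hydrogen and no other group.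

As drawn, this reaction is a retro-Diels-Alder loss of carbon dioxide from the bicyclic adduct of a 2-pyrone and an alkyne; a card (the numbers of one class's reactions, counted together) of that class is counted over 47 such reactions that we have computed ourselves; all of them start from the adduct of 2-pyrone, or a 2-pyrone with one group at position 3, 4, 5 or 6, and a disubstituted alkyne; each holds 11 to 15 non-hydrogen atoms in all. At ωB97M-V/def2-TZVP//B3LYP-D3(BJ)/def2-SVP in the gas phase, all energies are electronic; a barrier counts from the minimum at the reactant end of the path. The card's barriers have a median of 19.2 kcal/mol; eight of ten lie between 16.9 kcal/mol and 21.3 kcal/mol. On its own members, one left out at a time, the card's estimate errs by 1.9 kcal/mol on the mean and stays within two kcal/mol for 68% of them. This reaction's own estimate, made without it, is 19.3 kcal/mol. Computed for this reaction itself, the barrier is 19.0 kcal/mol. The range of eight in ten of the card's barriers has this one inside it. By 0.3 kcal/mol the estimate is too high: a miss smaller than the card's mean error, 1.9 kcal/mol. At the saddle point, C6-C11 measures 1.67 Å to 1.81 Å in eight of ten of the card's reactions, 1.74 Å by the card's estimate and 1.71 Å in the calculation; C4-O7 measures 1.88 Å to 1.96 Å in eight of ten of the card's reactions, 1.93 Å by the card's estimate and 1.92 Å in the calculation.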